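Student: If I look only at the two structures, how high would I guess the barrier for this hydrogen shuffle, and how does that guess compare with the calculation?

Let me start where the forecaster started. On seeing `C[C@H:6](CO[CH:2]=[O:9])[OH:1]` and `C[C:6](CO[CH2:2][OH:9])=[O:1]`, the forecaster pictured a double hydrogen transfer inside one molecule. It reasoned that H6 would travel as a hydride from the carbinol carbon C6 to the formyl carbon C2. It reasoned that H1 would travel as a proton from the hydroxyl oxygen O1 to the formyl oxygen O9. To the forecaster this was the kind of hydride shift that a metal alkoxide would normally mediate, and it expected the molecule to have to manage alone.

From there the forecaster argued toward the barrier. It reasoned that no metal or acid would polarize the carbonyl group, so the hydride would have to enter a carbonyl carbon that it judged poorly prepared to take it. It thought that the proton should arrive at O9 while the hydride moves. The forecaster assumed that the methyl group on C6 would give some help to the developing carbonyl. It mistook the oxygen beside C2 for an ether oxygen that would contribute hardly anything, though this is an ester oxygen whose lone pair stabilizes the formyl carbonyl and makes C2 less electrophilic. The forecaster concluded that a neutral cyclic double transfer of this sort should be costly.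

On the geometry, the forecaster expected C2-H6 to be still stretched beyond a normal bond at the saddle point. It expected O1-H1 to be stretched as well, with H1 on its way to O9. The forecaster judged that both transfers would be in progress and neither complete, so it guessed a central transition state.

Now read the drawn structures for yourself. Four bonds to hydrogen are involved: C6-H6 breaks, C2-H6 forms, O1-H1 breaks, O9-H1 forms. C6-O1 rises to a double bond and C2-O9 drops to a single bond. The reacting atoms C6, H6, C2, O9, H1 and O1 close a ring of six atoms at the transition state.

What does that ring look like? The calculation gives C2-H6 at 1.35 Å and O9-H1 at 1.24 Å and C6-H6 at 1.44 Å and O1-H1 at 1.18 Å at the transition state. For reference, it places C6-H6 measuring 1.11 Å at the reactant end of the path and O1-H1 measuring 0.97 Å. The new bonds settle with C2-H6 measuring 1.11 Å at the product end of the path and O9-H1 measuring 0.98 Å.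

To ask how far each bond has come we need a yardstick: by bond order is meant the Wiberg bond order in the IAO basis, by charge the IAO charge, at B3LYP-D3(BJ)/def2-SVP. On that yardstick, C6-H6 stands at 56% of its change in bond order at the transition state, and C2-H6 stands at 52% of its change in bond order. For the proton, O1-H1 stands at 46% of its change in bond order, and O9-H1 stands at 45% of its change in bond order. For the whole set, on average the four forming and breaking bonds stand at 50% of their change in bond order. The calculation also gives a synchronicity of 0.94 at the transition state, and along the path the bonds change in one stage. The two carbon-oxygen bonds of the ring appear as C6-O1 with a bond order of 1.34 at the transition state and C2-O9 with a bond order of 1.35.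

Is H6 really a hydride by charge? The calculation finds H6 with a charge of 0.10 e at the reactant end of the path and then H6 with a charge of 0.06 e at the transition state. The carbon it leaves goes from C6 with a charge of 0.11 e at the reactant end of the path to C6 with a charge of 0.27 e at the transition state.

Only now the energies, and a convention for them: energies are given in electronic energy at ωB97M-V/def2-TZVP//B3LYP-D3(BJ)/def2-SVP in the gas phase, unless something else is named, and a barrier is counted from the minimum at the reactant end of the path. The calculation gives a 55.9 kcal/mol barrier in electronic energy above the minimum at the reactant end of the path at ωB97M-V/def2-TZVP//B3LYP-D3(BJ)/def2-SVP in the gas phase. Across the step it gives a reaction energy of 15.2 kcal/mol in electronic energy between the minima at the two ends of the path at ωB97M-V/def2-TZVP//B3LYP-D3(BJ)/def2-SVP in the gas phase.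

That leaves the guesses, one at a time. On the height of the climb, the blind forecast of 49.0 kcal/mol for the barrier in electronic energy above the minimum at the reactant end of the path at ωB97M-V/def2-TZVP//B3LYP-D3(BJ)/def2-SVP in the gas phase came out 6.9 kcal/mol too low. On the bond from the formyl carbon to the moving hydrogen, the blind forecast of 1.38 Å for C2-H6 at the transition state came out 0.03 Å too long, which counts as a hit. On the hydroxyl bond, the forecast of 1.15 Å for O1-H1 came out 0.03 Å too short, which counts as a hit. On the place of the saddle point along the path, the blind forecast that the transition state would be central holds: the transition state is central.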